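A student asks: how high is the barrier of this step, and is there only one number for it?

Let us start with what the drawings show. In `[CH2:2]=[N+:9](C)[N-:6]C(C)=O`, N6 carries an acetyl group and a formal negative charge. Next to it stands N9, with a methyl group, a formal positive charge and a double bond to the methylene carbon C2. In `[CH2:4]=[CH:7]COC`, C7 bears a methoxymethyl group and a double bond to the terminal methylene carbon C4. On the way to `COC[C@@H:7]1[CH2:4][CH2:2][N:9](C)[N:6]1C(C)=O`, C2-C4 forms, N6-C7 forms, C2-N9 drops to a single bond and C4-C7 drops to a single bond. The product has a five-membered ring.

As drawn, from left to right, this step is a 1,3-dipolar cycloaddition of an azomethine imine to an alkene.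

Before any calculation, someone looking only at these structures would reason as follows. The forecaster reasoned that the acetyl group would stabilise the dipole and make N6 less nucleophilic. That should raise the barrier. The methoxymethyl group was expected to accelerate the reaction only weakly. The forecaster judged the barrier by what stabilised dipoles should show toward unactivated alkenes. For the energy of the whole step, it expected the acetamide conjugation on N6 to stay largely intact in the product. It also expected the lost delocalisation of the dipole to temper the energy released.

The barrier of one saddle point can be quoted as several numbers, all correct, so we must first fix what we mean. Energies are given in electronic energy at ωB97M-V/def2-TZVP//B3LYP-D3(BJ)/def2-SVP in the gas phase, unless something else is named, and a barrier is counted from the separated molecules. With that settled, the step has a barrier of 11.4 kcal/mol in electronic energy above the separated molecules at ωB97M-V/def2-TZVP//B3LYP-D3(BJ)/def2-SVP in the gas phase. The blind forecast of 19.0 kcal/mol for the barrier in electronic energy above the separated molecules at ωB97M-V/def2-TZVP//B3LYP-D3(BJ)/def2-SVP in the gas phase came out 7.6 kcal/mol too high.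

Now compare the two ends of the step, where the calculation finds a reaction energy of -53.5 kcal/mol in electronic energy between the separate, relaxed molecules of the two sides at ωB97M-V/def2-TZVP//B3LYP-D3(BJ)/def2-SVP in the gas phase. The blind forecast of -32.0 kcal/mol for the reaction energy in electronic energy between the separate, relaxed molecules of the two sides at ωB97M-V/def2-TZVP//B3LYP-D3(BJ)/def2-SVP in the gas phase came out 21.5 kcal/mol too high.

Back to your question about one number. Let us keep the structures and change the method. Keeping the structures of the saddle point and of the minima on both sides as B3LYP-D3(BJ)/def2-SVP gave them, the barrier in electronic energy above the separated molecules in the gas phase is 5.4 kcal/mol at B3LYP-D3(BJ)/def2-SVP, 4.8 kcal/mol at B3LYP-D3(BJ)/6-31G(d), 9.8 kcal/mol at ωB97X-D/6-311+G(d,p) and 11.4 kcal/mol at ωB97M-V/def2-TZVP. Take the shifts one at a time. In electronic energy in the gas phase, the change from B3LYP-D3(BJ)/def2-SVP to B3LYP-D3(BJ)/6-31G(d)//B3LYP-D3(BJ)/def2-SVP moves the barrier, counted from the separated molecules, by 0.6 kcal/mol, which counts as about the same. Then in electronic energy in the gas phase, the change from B3LYP-D3(BJ)/def2-SVP to ωB97X-D/6-311+G(d,p)//B3LYP-D3(BJ)/def2-SVP raises the barrier, counted from the separated molecules, by 4.4 kcal/mol.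

Last comes the surrounding medium, with two continuum models for each of two solvents. Going from the gas phase to a conductor-like polarizable continuum model of toluene at B3LYP-D3(BJ)/def2-SVP, in electronic energy, raises the barrier, counted from the separated molecules, by 1.3 kcal/mol, and going from the gas phase to the SMD (solvation model based on density) continuum model of toluene at B3LYP-D3(BJ)/def2-SVP, in electronic energy, moves the barrier, counted from the separated molecules, by 0.7 kcal/mol, which counts as about the same. For the other solvent, going from the gas phase to a conductor-like polarizable continuum model of acetonitrile at B3LYP-D3(BJ)/def2-SVP, in electronic energy, raises the barrier, counted from the separated molecules, by 2.3 kcal/mol, and going from the gas phase to the SMD (solvation model based on density) continuum model of acetonitrile at B3LYP-D3(BJ)/def2-SVP, in electronic energy, raises the barrier, counted from the separated molecules, by 1.7 kcal/mol. The transition state computed for this step is the exo one; the endo one lies lower in energy.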